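The reactant `C[C:7](=[O:9])[NH:1][CH2:4][C:6](N)=O` carries two amide groups joined through one methylene carbon. C7 bears a methyl group, the carbonyl oxygen O9 and the nitrogen N1, which holds one hydrogen. N1 is bonded to the methylene carbon C4, and C4 is bonded to C6, the carbon of a primary amide group. In the product `[CH2-:4]/[NH+:1]=[C:7](/C)[O:9][C:6](N)=O` the primary amide carbon sits on O9, which is now singly bonded to C7, N1 is drawn with a positive formal charge and a double bond to C7, and C4 is drawn as a terminal methylene carbon with a negative formal charge. Two bonds must change as drawn: C6-O9 forms and C4-C6 breaks. The reacting atoms C6, C4, N1, C7 and O9 make up a ring of five atoms at the transition state.

The forecaster reasoned that O9 would attack the carbonyl carbon C6 while a methylene carbanion would have to leave. It reasoned that such a carbanion should be a very poor leaving group, and that the charge-separated product should lie high above the neutral reactant with no solvent to help. A transition state close to the product was therefore expected. The forecaster argued that C6 could take up the incoming oxygen by going toward a tetrahedral arrangement, so that the new bond to oxygen should come before the loss of the bond to carbon. The forecaster pictured an addition phase and then a fragmentation phase over one transition state, a path that would run in two stages. The barrier was expected to be very large, since a weak nucleophile would have to expel a carbanion in the absence of any medium.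

Two conventions come before the numbers: by bond order is meant the Wiberg bond order in the IAO basis, by charge the IAO charge, and what follows is electronic energy at B3LYP-D3(BJ)/def2-SVP in the gas phase wherever nothing else is named, with each barrier counted from the minimum at the reactant end of the path. The place to look at the reactant end is the gap between O9 and C6 and the bond that still holds C6 to C4: at 1% of the stretch of the path in which the bonds change the electronic energy at B3LYP-D3(BJ)/def2-SVP in the gas phase is 15.0 kcal/mol above the minimum at the reactant end of the path, with C6-O9 at 2.23 Å (bond order 0.07), C4-C6 at 1.57 Å (0.91). What to look at next is the top of the profile. As for its position, the transition state lies at 77% of the stretch of the path in which the bonds change. On that question, the blind forecast that the transition state would be late holds: judged by how far the bond changes have come, the transition state is late. How do the two bonds stand relative to each other there? The calculation finds that C4-C6 and C6-O9 are about equally far along at the transition state. Their midpoints can also be located: C6-O9 is half changed at 61% of the stretch of the path in which the bonds change, and C4-C6 is half changed at 62% of that stretch. On the sequence, the blind forecast that C6-O9 would change before C4-C6 along the path stays open: the calculation does not settle it. On the shape of the profile, the forecast that the path would run in two stages does not hold: the path has a single stage.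

The height of the top is the next question. The calculation gives a barrier of 69.6 kcal/mol in electronic energy above the minimum at the reactant end of the path at B3LYP-D3(BJ)/def2-SVP in the gas phase. On the same geometries it gives a barrier of 73.4 kcal/mol in electronic energy above the minimum at the reactant end of the path at ωB97M-V/def2-TZVP//B3LYP-D3(BJ)/def2-SVP in the gas phase. On the height, the blind forecast of 58.0 kcal/mol for the barrier in electronic energy above the minimum at the reactant end of the path at B3LYP-D3(BJ)/def2-SVP in the gas phase came out 11.6 kcal/mol too low. Beyond the top, the same two distances are the thing to inspect at the product end, where C6 is held by O9 and C4 stands alone on N1: at 99% of the stretch of the path in which the bonds change the electronic energy at B3LYP-D3(BJ)/def2-SVP in the gas phase is 63.3 kcal/mol above the minimum at the reactant end of the path, with C6-O9 at 1.43 Å (bond order 0.88), C4-C6 at 2.68 Å (0.04).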